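Two new bonds have to be made in this reaction, `CC(C)/[C:9](C)=[S+:5]/[O-:3].COC(=O)[CH:8]=[CH2:2]>>COC(=O)[C@H:8]1[C@:9](C)(C(C)C)[S:5][O:3][CH2:2]1`: C9-C8 and O3-C2. What else has to give? C9-S5 drops to a single bond, and C8-C2 drops to a single bond. Now read the labels with me and ask which atom carries what. C9 holds a methyl group and an isopropyl group, C8 holds the ester group, and C2 is the methylene end. In the product these three carbons, with S5 and O3, make up a five-membered ring, running C8, C9, S5, O3, C2.

As drawn, from left to right, this step is a 1,3-dipolar cycloaddition of a sulfine (a thiocarbonyl oxide) to an alkene.

Where do the structures come from? The saddle point and the minima on both sides were optimised at B3LYP-D3(BJ)/def2-SVP. At that saddle point the reacting atoms form a ring of five atoms, and its shape is exo, with the ester carbonyl group s-trans to the reacting C8-C2 double bond. Every other level you meet today is a single point on those same structures.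

Two questions are open for you. How high is the barrier? And how far does that number differ from level to level, along with the reaction energy? The level is B3LYP-D3(BJ)/def2-SVP in the gas phase and the energies are given in electronic energy, unless something else is named; a barrier is counted from the complex of the two partners.

Start at home, with the level that produced the structures. The calculation finds a 17.3 kcal/mol barrier in electronic energy above the complex of the two partners at B3LYP-D3(BJ)/def2-SVP in the gas phase. For the whole step you get a reaction energy in electronic energy between the minima at the two ends of the path at B3LYP-D3(BJ)/def2-SVP in the gas phase that comes to -26.1 kcal/mol.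

Now for the single points, one name at a time. Take the next level you see here: the barrier comes out as a 19.9 kcal/mol barrier in electronic energy above the complex of the two partners at B3LYP/6-31G(d)//B3LYP-D3(BJ)/def2-SVP in the gas phase. Its figure for the whole step is a reaction energy in electronic energy between the minima at the two ends of the path at B3LYP/6-31G(d)//B3LYP-D3(BJ)/def2-SVP in the gas phase that comes to -23.2 kcal/mol. What is the shift? Set beside our starting point, going from B3LYP-D3(BJ)/def2-SVP to B3LYP/6-31G(d)//B3LYP-D3(BJ)/def2-SVP, in electronic energy in the gas phase, raises the barrier, counted from the complex of the two partners, by 2.6 kcal/mol.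

The following level shares its basis set with the one just named. Here the computed value is a 17.5 kcal/mol barrier in electronic energy above the complex of the two partners at M06-2X/6-31G(d)//B3LYP-D3(BJ)/def2-SVP in the gas phase, and the whole step stands at a reaction energy in electronic energy between the minima at the two ends of the path at M06-2X/6-31G(d)//B3LYP-D3(BJ)/def2-SVP in the gas phase that comes to -36.4 kcal/mol. And the shift? Measured from home, going from B3LYP-D3(BJ)/def2-SVP to M06-2X/6-31G(d)//B3LYP-D3(BJ)/def2-SVP, in electronic energy in the gas phase, moves the barrier, counted from the complex of the two partners, by 0.2 kcal/mol, which counts as about the same.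

Keep that functional and change the basis set. You now read a 19.7 kcal/mol barrier in electronic energy above the complex of the two partners at M06-2X/6-311+G(d,p)//B3LYP-D3(BJ)/def2-SVP in the gas phase, beside a reaction energy in electronic energy between the minima at the two ends of the path at M06-2X/6-311+G(d,p)//B3LYP-D3(BJ)/def2-SVP in the gas phase that comes to -31.4 kcal/mol. Once again from home, going from B3LYP-D3(BJ)/def2-SVP to M06-2X/6-311+G(d,p)//B3LYP-D3(BJ)/def2-SVP, in electronic energy in the gas phase, raises the barrier, counted from the complex of the two partners, by 2.4 kcal/mol.

Two levels remain, and both use the basis set of the home level. One of them yields a 15.9 kcal/mol barrier in electronic energy above the complex of the two partners at PBE0-D3(BJ)/def2-SVP//B3LYP-D3(BJ)/def2-SVP in the gas phase, with a reaction energy in electronic energy between the minima at the two ends of the path at PBE0-D3(BJ)/def2-SVP//B3LYP-D3(BJ)/def2-SVP in the gas phase that comes to -34.5 kcal/mol. In terms of the shift, going from B3LYP-D3(BJ)/def2-SVP to PBE0-D3(BJ)/def2-SVP//B3LYP-D3(BJ)/def2-SVP, in electronic energy in the gas phase, lowers the barrier, counted from the complex of the two partners, by 1.4 kcal/mol.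

And the last one? It delivers a 20.6 kcal/mol barrier in electronic energy above the complex of the two partners at ωB97X-D/def2-SVP//B3LYP-D3(BJ)/def2-SVP in the gas phase, and for the whole step a reaction energy in electronic energy between the minima at the two ends of the path at ωB97X-D/def2-SVP//B3LYP-D3(BJ)/def2-SVP in the gas phase that comes to -33.6 kcal/mol. Its shift closes the round: going from B3LYP-D3(BJ)/def2-SVP to ωB97X-D/def2-SVP//B3LYP-D3(BJ)/def2-SVP, in electronic energy in the gas phase, raises the barrier, counted from the complex of the two partners, by 3.3 kcal/mol. Outside that comparison, ωB97M-V/def2-TZVP, which benchmarks usually find more accurate, gives this step a barrier of 25.2 kcal/mol and a reaction energy of -22.4 kcal/mol on the same geometries.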